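A: The forecaster saw the structures, the bonds that change, the level and the medium, and it saw no number of the calculation.

B: Then start where it started. What is drawn?

A: Here is the step: `CC(C)(C[CH2:6][OH:1])[C:7](N)=[O:3]>>CC(C)(C[CH:6]=[O:1])[CH:7](N)[OH:3]`.

B: Walk me through the atoms.

A: C6 carries H6 and the hydroxyl oxygen O1, and O1 carries H1. C7 is the amide carbon, doubly bonded to O3. A methylene and a quaternary carbon with two methyl groups link C6 to C7. Two bonds form, C7-H6 and O3-H1, and two break, C6-H6 and O1-H1. C6-O1 rises to a double bond and C7-O3 drops to a single bond. The reacting atoms C6, H6, C7, O3, H1 and O1 form a ring of six atoms at the transition state.

B: What did the forecaster make of the end that receives H6?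

A: The forecaster reasoned that the amide carbonyl would be a poor hydride acceptor because the nitrogen lone pair would already donate into it.

B: And the end that gives H6 away?

A: It reasoned that C6 would be a simple carbinol donor with no stabilising group. The forecaster assumed that the medium would offer no help with the charge separation of the hydride shift.

B: What would that mean for the two ends of the path?

A: The forecaster expected the product side to lie above the reactant side. It expected the transition state to be shifted toward the product, with C6-H6 considerably stretched and O1-H1 on its way to O3. It guessed a value for the barrier and one length each for C6-H6 and O1-H1, and it concluded that the transition state would be late.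

B: Let us go to the calculation. How high is the climb?

A: For the energies, barriers are counted from the minimum at the reactant end of the path; unless something else is named they are given in electronic energy, in the gas phase, at ωB97M-V/def2-TZVP//B3LYP-D3(BJ)/def2-SVP. On the geometries optimised at B3LYP-D3(BJ)/def2-SVP, the saddle point's and those of the minima on both sides, the barrier in electronic energy above the minimum at the reactant end of the path in the gas phase comes to 49.7 kcal/mol at B3LYP-D3(BJ)/def2-SVP, 53.2 kcal/mol at M06-2X/def2-TZVP and 52.9 kcal/mol at ωB97M-V/def2-TZVP. The blind forecast of 50.0 kcal/mol for the barrier in electronic energy above the minimum at the reactant end of the path at ωB97M-V/def2-TZVP//B3LYP-D3(BJ)/def2-SVP in the gas phase lies 2.9 kcal/mol under the calculated value.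

B: And the two ends of the path, how do they compare?

A: Here the calculation has a reaction energy in electronic energy between the minima at the two ends of the path at ωB97M-V/def2-TZVP//B3LYP-D3(BJ)/def2-SVP in the gas phase that comes to 16.6 kcal/mol.

B: Is the saddle point a proper one?

A: The optimised structure has a single imaginary frequency of 1364i cm-1. In that motion, C7-H6 makes up 39% of the stretching of the four forming and breaking bonds in the imaginary mode, and C6-H6 makes up 33% of the stretching of the four forming and breaking bonds in the imaginary mode. Of the remainder, O1-H1 makes up 16% of the stretching of the four forming and breaking bonds in the imaginary mode, and O3-H1 makes up 12% of the stretching of the four forming and breaking bonds in the imaginary mode.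

B: Take the bond that H6 leaves.

A: For C6-H6 the computed geometry has a C6-H6 distance of 1.11 Å at the reactant end of the path and a C6-H6 distance of 1.39 Å at the transition state. The forecast of 1.40 Å for C6-H6 is 0.01 Å longer than the calculated value and counts as a hit.

B: Now the hydroxyl group.

A: Its bond to H1 stands at an O1-H1 distance of 0.97 Å at the reactant end of the path and then an O1-H1 distance of 1.36 Å at the transition state. The forecast of 1.20 Å for O1-H1 is 0.16 Å shorter than the calculated value.

B: What about the two bonds that form?

A: The geometry holds a C7-H6 distance of 1.42 Å and a C7-H6 distance of 1.11 Å at the product end of the path. The hydroxyl hydrogen on O3 shows an O3-H1 distance of 1.10 Å at the transition state and an O3-H1 distance of 0.97 Å at the product end of the path.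

B: How far has each bond come in electronic terms?

A: A word on terms: by bond order is meant the Wiberg bond order in the IAO basis, by charge the IAO charge, at B3LYP-D3(BJ)/def2-SVP. The bond order of C7-H6 at the transition state, 0.43, is smaller than that of O3-H1, 0.56. The bond order of O1-H1 at the transition state, 0.31, is smaller than that of C6-H6, 0.46. Between the carbons and their oxygens the calculation has a C6-O1 bond order of 1.38 at the transition state and a C7-O3 bond order of 1.20.

B: And as progress?

A: C6-H6 has made 51% of its change in bond order, and C7-H6 has made 46% of its change in bond order. O1-H1 has made 66% of its change in bond order, and O3-H1 has made 66% of its change in bond order. On average the four forming and breaking bonds stand at 57% of their change in bond order. Alongside stands a synchronicity of 0.90 at the transition state, and the path runs in one stage.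

B: Do the atoms of the moving hydrogen show anything in their charges?

A: H6 carries a charge of 0.10 e on H6 at the reactant end of the path and a charge of 0.03 e on H6 at the transition state. C7 has a charge of 0.44 e on C7 at the reactant end of the path and a charge of 0.34 e on C7 at the transition state. C6 has a charge of -0.02 e on C6 at the reactant end of the path and a charge of 0.14 e on C6 at the transition state.

B: Where on the path does all this put the saddle point?

A: The blind forecast that the transition state would be late does not hold: the saddle point is central.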